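Let me start with what the forecaster had in front of it, and what it lacked. It had the two structures, the bonds that change, the level and the medium, and every number of the calculation stayed hidden from it. You have the same view now. Here is the reaction as drawn: `CS(=O)(=O)[N:2]=[N+:3]=[N-:5].O=C[CH:4]=[CH2:7]>>CS(=O)(=O)[N:2]1[N:3]=[N:5][C@H:4](C=O)[CH2:7]1`.

As drawn, from left to right, this step is a 1,3-dipolar cycloaddition of an azide to an alkene.

Partner A is `CS(=O)(=O)[N:2]=[N+:3]=[N-:5]`, which bears N2, N3 and N5, and partner B is `[CH2:7]=[CH:4]C=O`, which bears C4 and C7.

What can you read off the drawing? N2 carries the sulfonyl group, C7 is the methylene end of the double bond, and C4 carries the aldehyde group. Two bonds form, N2-C7 and N5-C4, and the product holds a five-membered ring of N2, N3, N5, C4 and C7. C7-C4 drops to a single bond. N2-N3 drops to a single bond as well.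

What would you guess from that alone? The forecaster reasoned that the sulfonyl group would pull electron density from the azide. It reasoned that the aldehyde group would pull electron density from the alkene. The forecaster concluded that both partners would then be poor in electrons. That should weaken the usual pairing of donor and acceptor and keep the barrier somewhat higher than for an electron-rich alkene. It also expected an activated terminal alkene to be accessible to an azide. It expected the methylene end C7 to offer an easy contact.

And the two new bonds? The forecaster expected them to form to different extents. It judged that N2-C7 would be the shorter bond because the bare methylene carbon C7 would be easy to reach. It argued that N2 would bear a developing charge next to the sulfonyl group. It expected N5-C4 to stay looser because conjugation with the aldehyde group would stabilise radical or anionic character on C4. The forecaster pictured a ring only partly built. It concluded that the transition state would be central.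

Now to the calculation, and to the convention you need for it: energies are given in electronic energy at PBE0-D3(BJ)/def2-TZVP//B3LYP-D3(BJ)/def2-SVP in the gas phase and a barrier is counted from the separated molecules, unless something else is named. How high is the climb? Here the calculation gives a barrier that comes to 13.4 kcal/mol in electronic energy above the separated molecules at PBE0-D3(BJ)/def2-TZVP//B3LYP-D3(BJ)/def2-SVP in the gas phase. The blind forecast of 18.0 kcal/mol for the barrier in electronic energy above the separated molecules at PBE0-D3(BJ)/def2-TZVP//B3LYP-D3(BJ)/def2-SVP in the gas phase came out 4.6 kcal/mol too high.

For the whole step, you can set beside that a reaction energy of -25.3 kcal/mol in electronic energy between the separate, relaxed molecules of the two sides at PBE0-D3(BJ)/def2-TZVP//B3LYP-D3(BJ)/def2-SVP in the gas phase. What about the frontier orbitals of the two molecules? On that question, the gap from the HOMO of partner A to the LUMO of partner B at B3LYP-D3(BJ)/def2-SVP, 6.2 eV, is larger than the gap from the HOMO of partner B to the LUMO of partner A at B3LYP-D3(BJ)/def2-SVP, 5.1 eV. And how does the path run? Along the path the bonds change in one stage.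

Let us stop at the saddle point and look at the atoms. One convention comes in here: bond orders are Wiberg bond orders in the IAO basis and charges are IAO charges, at B3LYP-D3(BJ)/def2-SVP. The optimised structure has an N2-C7 distance of 1.99 Å at the transition state. The forecast of 2.12 Å for N2-C7 came out 0.13 Å too long, which counts as a hit. Further on, the path arrives at an N2-C7 distance of 1.47 Å at the product end of the path.

Turn to the other new bond, where you find an N5-C4 distance of 2.30 Å at the transition state. The forecast of 2.40 Å for N5-C4 came out 0.10 Å too long, which counts as a hit. Along the path it comes to an N5-C4 distance of 1.50 Å at the product end of the path.

How far have the bonds come? Look at the new ones: the structure shows an N2-C7 bond order of 0.42 at the transition state and an N5-C4 bond order of 0.29. The bonds already present in the partners stand at a C7-C4 bond order of 1.46, an N2-N3 bond order of 1.37 and an N3-N5 bond order of 2.17. Put as progress, N2-C7 has made 44% of its change in bond order, and N5-C4 has made 30% of its change in bond order. The two forming bonds have made 37% of their change in bond order on average. The blind forecast that the transition state would be central does not hold: the saddle point is early.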